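`CS[C:8](=[S:7])[O:4][CH2:1][CH2:5]F`

Six atoms make up the ring in which the bonds change here: H5, C5, C1, O4, C8 and S7. The step as drawn is `CS[C:8](=[S:7])[O:4][CH2:1][CH2:5]F>>CS[C:8]([SH:7])=[O:4].F[CH:5]=[CH2:1]`. As drawn, from left to right, this step is a Chugaev elimination.

In the reactant `CS[C:8](=[S:7])[O:4][CH2:1][CH2:5]F`, O4 links C8 to the methylene carbon C1. C1 is bonded to C5, which carries the fluorine and H5. C8 carries the doubly bonded sulfur S7, and also a second sulfur that bears the methyl group. Five of the six links of the ring are drawn as bonds in this reactant: H5-C5, C5-C1, C1-O4, O4-C8 and C8-S7. The sixth link, H5-S7, is absent there.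

Comparing the two sides of the drawing, H5 passes from C5 to S7: the H5-S7 bond forms, H5-C5 breaks and C1-O4 breaks. C5-C1 rises to a double bond, O4-C8 rises to a double bond, and C8-S7 drops to a single bond. On the product side, `CS[C:8](=[O:4])[SH:7]` holds O4 doubly bonded to C8 and the former H5 on S7, while `[CH2:1]=[CH:5]F` holds C1 and C5 joined by a double bond, with the fluorine on C5.

The path runs in one stage. For the numbers along it, the level is B3LYP-D3(BJ)/def2-SVP in the gas phase and the energies are given in electronic energy, unless something else is named; a barrier is counted from the minimum at the reactant end of the path. For the bonds, bond orders are Wiberg bond orders in the IAO basis and charges are IAO charges.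

The bonds to follow are H5-S7, H5-C5 and C1-O4. 1% into the stretch of the path in which the bonds change, the electronic energy at B3LYP-D3(BJ)/def2-SVP in the gas phase stands at 21.0 kcal/mol above the minimum at the reactant end of the path; H5-S7 is 2.24 Å long (bond order 0.04), H5-C5 is 1.10 Å long (0.89), C1-O4 is 1.56 Å long (0.84).

Where does the transition state lie? The transition state lies at 58% of the stretch of the path in which the bonds change. The same three bonds, H5-S7, H5-C5 and C1-O4, are the ones to read there. 58% into the stretch of the path in which the bonds change, the electronic energy at B3LYP-D3(BJ)/def2-SVP in the gas phase stands at 44.0 kcal/mol above the minimum at the reactant end of the path; H5-S7 is 1.79 Å long (bond order 0.34), H5-C5 is 1.26 Å long (0.56), C1-O4 is 2.04 Å long (0.34). At 58% of that stretch the path is not yet at its end: the energy there lies 38.5 kcal/mol above the minimum at the product end of the path. The calculation gives a reaction energy of 5.5 kcal/mol in electronic energy between the minima at the two ends of the path at B3LYP-D3(BJ)/def2-SVP in the gas phase.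

How high is the barrier of this step? The climb comes out as a 44.0 kcal/mol barrier in electronic energy above the minimum at the reactant end of the path at B3LYP-D3(BJ)/def2-SVP in the gas phase. Beside it stands a 49.9 kcal/mol barrier in electronic energy above the minimum at the reactant end of the path at ωB97M-V/def2-TZVP//B3LYP-D3(BJ)/def2-SVP in the gas phase.

How far have H5-S7, H5-C5 and C1-O4 come at the transition state? The three forming and breaking bonds have made 46% of their change in bond order at the transition state, on average: by that measure (under 40% early, over 60% late) it is central; where it lies on the way, in per cent of the stretch, is another measure.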